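`CS[c:4]1o[cH:8][cH:2][cH:1]1.c1coc(C[CH:3]=[O:6])c1`

Start with a ring of six reacting atoms at the saddle point: going round it, you meet C4, C1, C2, C8, C3 and O6. Where do those labels sit? Here is the reaction as drawn: `CS[c:4]1o[cH:8][cH:2][cH:1]1.c1coc(C[CH:3]=[O:6])c1>>CS[C@@:4]12O[C@@H:8]([CH:2]=[CH:1]1)[C@H:3](Cc1ccco1)[O:6]2`. You have `CS[c:4]1[cH:1][cH:2][cH:8]o1` on the left, and its atom C4 carries the methylthio group beside the ring oxygen. Its partner is `[O:6]=[CH:3]Cc1ccco1`, whose aldehyde carbon C3 is tied through a methylene group to a second furan ring. As drawn, from left to right, this step is a hetero-Diels-Alder reaction of a diene with a heterodienophile.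

Now read the bonds. C8-C3 forms and C4-O6 forms, which gives you two new bonds. In the drawn product, C3-O6 drops to a single bond, C8-C2 and C1-C4 each drop to a single bond, and C2-C1 rises to a double bond. What do you end up with? C4 now carries the sulfur, O6, C1 and the old furan oxygen, and that oxygen bridges C4 and C8. The second furan stays attached to C3 through its methylene group.

The transition state is exo, and the saddle point and the minima on both sides were optimised at B3LYP-D3(BJ)/def2-SVP. Every other level is a single point on those structures. How high is this step, and how far does that number differ from level to level? You need one convention for that: unless something else is named, barriers are counted from the separated molecules and given in electronic energy, in the gas phase, at B3LYP-D3(BJ)/def2-SVP.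

Take the shifts ahead of the barriers. What does changing the basis set alone do? From B3LYP-D3(BJ)/def2-SVP to B3LYP-D3(BJ)/def2-TZVP//B3LYP-D3(BJ)/def2-SVP the barrier, counted from the separated molecules, rises by 3.9 kcal/mol; both barriers are in electronic energy in the gas phase. And the level that changes the functional as well? From B3LYP-D3(BJ)/def2-SVP to ωB97M-V/def2-TZVP//B3LYP-D3(BJ)/def2-SVP the barrier, counted from the separated molecules, rises by 2.6 kcal/mol; both barriers are in electronic energy in the gas phase.

What, then, are the barriers themselves? With the saddle point and the minima on both sides kept as optimised at B3LYP-D3(BJ)/def2-SVP, the barrier in electronic energy above the separated molecules in the gas phase comes to 16.4 kcal/mol at B3LYP-D3(BJ)/def2-SVP, 20.3 kcal/mol at B3LYP-D3(BJ)/def2-TZVP and 19.0 kcal/mol at ωB97M-V/def2-TZVP.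

Now compare the two sides of the reaction, taking the levels in the same order. Your first entry is a reaction energy that comes to 2.8 kcal/mol in electronic energy between the separate, relaxed molecules of the two sides at B3LYP-D3(BJ)/def2-SVP in the gas phase. Next comes a reaction energy that comes to 7.7 kcal/mol in electronic energy between the separate, relaxed molecules of the two sides at B3LYP-D3(BJ)/def2-TZVP//B3LYP-D3(BJ)/def2-SVP in the gas phase. Then you have a reaction energy that comes to -1.8 kcal/mol in electronic energy between the separate, relaxed molecules of the two sides at ωB97M-V/def2-TZVP//B3LYP-D3(BJ)/def2-SVP in the gas phase.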